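Notes to self on this one. Read the drawings first. The diene `Br[C:7]([CH:2]=[CH2:3])=[CH2:5]` has bromine on C7, an inner carbon. C7 is joined to the terminal methylene C5 and to C2, and C2 is joined to the other terminal methylene C3. C5 is bonded straight to the bromine-bearing carbon, while C3 is two bonds away from it. The imine `CCC/[CH:9]=[N:4]/C` carries a propyl group on C9 and a methyl group on N4.

Two ways to join them. In the meta family, `Br[C:7]([CH:2]=[CH2:3])=[CH2:5].CCC/[CH:9]=[N:4]/C>>CCC[C@H:9]1[CH2:5][C:7](Br)=[CH:2][CH2:3][N:4]1C`, C5-C9 and C3-N4 form. In the para family, `Br[C:7]([CH:2]=[CH2:3])=[CH2:5].CCC/[CH:9]=[N:4]/C>>CCC[C@@H:9]1[CH2:3][CH:2]=[C:7](Br)[CH2:5][N:4]1C`, C3-C9 and C5-N4 form. On all four paths two bonds form and C9-N4 drops to a single bond. C2-C7 rises to a double bond, while C5-C7 and C2-C3 drop to single bonds. Within a family the bonds are the same and the paths go by name, exo or endo: the exo meta path gives `CCC[C@H]1CC(Br)=CCN1C`, the endo para path `CCC[C@@H]1CC=C(Br)CN1C`, the endo meta path `CCC[C@@H]1CC(Br)=CCN1C` and the exo para path `CCC[C@H]1CC=C(Br)CN1C`. The products drawn within each family are mirror images, but the hand shown is arbitrary: each path gives both enantiomers. Each product is a six-membered ring with nitrogen in it and bromine on its one carbon-carbon double bond.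

From the structures alone, what would the order of the barriers be? The forecaster reasoned that C9 would be the electrophilic end of the imine. It thought that bromine would act as a weak donor through its lone pairs and would make the adjacent terminus C5 the more nucleophilic one. The forecaster expected that joining C5 to C9 would be the better match, and that the para family would pay for the mismatch. For endo against exo the forecaster reasoned that endo would bring the propyl chain or the methyl on N4 into contact with the diene and its bromine. It expected exo to lie below endo within each family. The barriers should then rise from exo meta through endo meta and exo para to endo para.

Unless something else is named, an energy here is an electronic energy at ωB97M-V/def2-TZVP on geometries from B3LYP-D3(BJ)/def2-SVP in the gas phase and a barrier is counted from the separated molecules. The blind forecast that the barriers would rise in the order the exo meta path, the endo meta path, the exo para path and the endo para path does not hold: in rising order of the barrier in electronic energy above the separated molecules at ωB97M-V/def2-TZVP//B3LYP-D3(BJ)/def2-SVP in the gas phase: the exo meta path, 22.1 kcal/mol, and the exo para path, 23.0 kcal/mol, about the same; the endo meta path, 24.7 kcal/mol; the endo para path, 26.0 kcal/mol.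

Now each path up to its transition state, where the reacting atoms form a ring of six atoms. By bond order is meant the Wiberg bond order in the IAO basis, by charge the IAO charge, at B3LYP-D3(BJ)/def2-SVP. Keep the labels straight: in the meta family the carbon-carbon bond is C5-C9 and the carbon-nitrogen bond is C3-N4, in the para family they are C3-C9 and C5-N4. The exo meta path shows C5-C9 at 2.52 Å and C3-N4 at 1.91 Å at the transition state of the exo meta path. At the transition state of the exo meta path, C5-C9 is less advanced than C3-N4, and the transition state of the exo meta path is early. Then the endo para path, which comes to C3-C9 at 2.25 Å and C5-N4 at 2.01 Å at the transition state of the endo para path. For this one, the transition state of the endo para path is central. The endo meta path has C5-C9 at 2.26 Å and C3-N4 at 2.02 Å at the transition state of the endo meta path, and the transition state of the endo meta path is early. The exo para path has C3-C9 at 2.57 Å and C5-N4 at 1.89 Å at the transition state of the exo para path. Here at the transition state of the exo para path, C5-N4 is further along than C3-C9, and the transition state of the exo para path is early.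

Back to the energies. The barrier in electronic energy above the separated molecules at ωB97M-V/def2-TZVP//B3LYP-D3(BJ)/def2-SVP in the gas phase of the exo para path and that of the exo meta path lie 0.9 kcal/mol apart, which counts as about the same. The exo meta path and the exo para path lie too close to name a winner. Within the meta family, the barrier in electronic energy above the separated molecules at ωB97M-V/def2-TZVP//B3LYP-D3(BJ)/def2-SVP in the gas phase of the exo meta path lies 2.6 kcal/mol below that of the endo meta path. Across family and shape at once, the barrier in electronic energy above the separated molecules at ωB97M-V/def2-TZVP//B3LYP-D3(BJ)/def2-SVP in the gas phase of the endo para path lies 3.9 kcal/mol above that of the exo meta path. The four paths cover a range of 3.9 kcal/mol between the lowest and the highest value of the barrier in electronic energy above the separated molecules at ωB97M-V/def2-TZVP//B3LYP-D3(BJ)/def2-SVP in the gas phase in the series.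

Now the products, where the two families differ in the placing of the ring bonds. In rising order of the reaction energy in electronic energy between the separate, relaxed molecules of the two sides at ωB97M-V/def2-TZVP//B3LYP-D3(BJ)/def2-SVP in the gas phase: the endo para path, -34.6 kcal/mol, and the exo para path, -34.6 kcal/mol, and the endo meta path, -34.4 kcal/mol, and the exo meta path, -34.4 kcal/mol, about the same.

N4 is bonded to a diene terminus on every path, and it is the atom to check at the transition state. In rising order of the charge on N4 at the transition state: the endo meta path, -0.25 e, and the endo para path, -0.25 e, about the same; the exo meta path, -0.20 e, and the exo para path, -0.19 e, about the same. Does the charge on N4 go along with the barrier across the four paths?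

Among the four paths, in every pair that differs in both, the lower barrier in electronic energy above the separated molecules at ωB97M-V/def2-TZVP//B3LYP-D3(BJ)/def2-SVP in the gas phase goes with the less negative charge on N4 at the transition state; in one further pair the barrier differs though that charge does not.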